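The reacting atoms and the groups on them can be read off the reaction as drawn: `C[C@H:8](C1CCC1)[OH:3].C/[CH:1]=[N:9]/C>>C[C:8](C1CCC1)=[O:3].C[CH2:1][NH:9]C`. The step drawn here, read from left to right, is an uncatalysed transfer of two hydrogens from an alcohol to an imine.

The alcohol on the left is a secondary one. Its carbinol carbon, C8, carries four different groups: a methyl group, a cyclobutyl ring, the oxygen O3 and the hydrogen H8, and the drawing fixes C8 as a stereocentre. O3 in turn carries the hydrogen H3. The cyclobutyl ring has four carbons and is joined to C8 through one of them; none of its bonds is among those that change. The imine is a small molecule. C1 carries a methyl group and one hydrogen of its own, N9 carries a methyl group and no hydrogen, and a double bond joins C1 to N9. Neither molecule bears a formal charge.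

Four bonds to hydrogen are involved. H8 passes from carbon to carbon: H8-C8 breaks and H8-C1 forms. H3 passes from oxygen to nitrogen: O3-H3 breaks and H3-N9 forms. On the right stand two new molecules. One is a ketone, in which C8-O3 rises to a double bond and C8 is no longer a stereocentre. The other is a secondary amine, in which C1-N9 drops to a single bond, C1 is a methylene carbon bearing the former H8, and N9 bears the former H3.

Geometries from B3LYP-D3(BJ)/def2-SVP; on them electronic energies in the gas phase, barriers from the separated molecules. This step's barrier is 26.1 kcal/mol at B3LYP/def2-SVP and 18.5 kcal/mol at B3LYP-D3(BJ)/def2-SVP: it moves by -7.6 kcal/mol. In its class, 62 steps computed alike, the same change comes to -6.7 kcal/mol in the median and to between -8.2 kcal/mol and -5.8 kcal/mol in eight of ten: this step lies inside that span. A next step of this class computed alike: its barrier at B3LYP/def2-SVP plus the class's median, give or take 1.5 kcal/mol, is what to expect at B3LYP-D3(BJ)/def2-SVP: it held in eight of ten or more of these steps. On this step itself 26.1 kcal/mol with the median added gives 19.4 kcal/mol, 0.9 kcal/mol from the 18.5 kcal/mol at B3LYP-D3(BJ)/def2-SVP: within that allowance; without the median added the miss is 7.6 kcal/mol; this step is itself among the 62 steps counted. B3LYP-D3(BJ)/def2-SVP puts this step's barrier too low: on the same geometries ωB97M-V/def2-TZVP gives 28.7 kcal/mol.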